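A: The forecaster could see the structures, the bonds that change, the level and the medium, and it could see no number from the calculation. This is the step it had in front of it: `N#CCC[N:5]1[C:9](=O)[N:1](CCC#N)[C:3]1=O>>N#CCC[N:5]=[C:9]=O.N#CCC[N:1]=[C:3]=O`.

A: As drawn, from left to right, this step is an uncatalysed gas-phase cycloreversion of an isocyanate dimer (a 1,3-diazetidine-2,4-dione).

B: Walk me round the ring first. What is in it?

A: The ring of the reactant has four atoms. They alternate nitrogen and carbon: N5, C9, N1, C3. Each ring carbon carries a carbonyl oxygen, and each ring nitrogen carries a cyanoethyl chain. The two chains are identical.

B: What has to go?

A: N5-C3 breaks and C9-N1 breaks. These two bonds lie opposite each other in the ring. N5-C9 rises to a double bond, and N1-C3 rises to a double bond, so each half leaves with its own chain. Both products are `N#CCCN=C=O`.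

B: What did the forecaster make of the two sides?

A: The forecaster reasoned that the dimer was the more stable side. It reasoned that two amide-type carbon-nitrogen single bonds and two carbonyls would outweigh two cumulated isocyanate units. The forecaster concluded that the ring opening would be endothermic.

B: And the barrier?

A: The forecaster thought that the nitrogen lone pairs could feed into the breaking bonds. It reasoned that the electron-withdrawing cyano groups would make the opening a little harder than for a plain alkyl dimer, and that the effect would be small. The forecaster guessed one figure for the barrier from these considerations.

B: What shape of transition state did that lead to?

A: The forecaster concluded that an endothermic step should have a late transition state, with both breaking bonds already long. The forecaster reasoned that the identical substituents would leave the two lengths nearly equal, and it expected C9-N1 to be marginally longer than N5-C3.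

B: Now the calculation. Which energy are we talking about?

A: Unless something else is named, an energy here is an electronic energy at ωB97M-V/def2-TZVP on geometries from B3LYP-D3(BJ)/def2-SVP in the gas phase, and a barrier is counted from the reactant at its lowest located minimum.

B: How high is the barrier?

A: With the saddle point and the minima on both sides kept as optimised at B3LYP-D3(BJ)/def2-SVP, the barrier in electronic energy above the reactant at its lowest located minimum in the gas phase comes to 35.3 kcal/mol at B3LYP-D3(BJ)/def2-SVP, 30.9 kcal/mol at B3LYP-D3(BJ)/def2-TZVP, 37.3 kcal/mol at PBE0-D3(BJ)/def2-TZVP, 43.0 kcal/mol at ωB97X-D/def2-SVP and 35.9 kcal/mol at ωB97M-V/def2-TZVP. The blind forecast of 36.0 kcal/mol for the barrier in electronic energy above the reactant at its lowest located minimum at ωB97M-V/def2-TZVP//B3LYP-D3(BJ)/def2-SVP in the gas phase came out 0.1 kcal/mol too high, which counts as a hit.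

B: And the product molecules against the dimer?

A: The calculation arrives at a reaction energy of 17.7 kcal/mol in electronic energy between the separate, relaxed molecules of the two sides at ωB97M-V/def2-TZVP//B3LYP-D3(BJ)/def2-SVP in the gas phase.

B: What kind of path leads over that barrier?

A: The transition state has a single imaginary frequency of 362i cm-1. The path has a single stage.

B: Take N5-C3.

A: The optimised structures give N5-C3 at 1.42 Å at the reactant end of the path and N5-C3 at 1.67 Å at the transition state. The forecast of 2.05 Å for N5-C3 came out 0.38 Å too long.

B: And C9-N1?

A: Here the geometries show C9-N1 at 1.42 Å at the reactant end of the path and C9-N1 at 2.32 Å at the transition state. The forecast of 2.12 Å for C9-N1 came out 0.20 Å too short. The two lengths lie further apart than the nearly equal pair that the forecaster expected.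

B: What do the bond orders say?

A: Charges are IAO charges and bond orders are Wiberg bond orders in the IAO basis, at B3LYP-D3(BJ)/def2-SVP. The calculation has N5-C3 with a bond order of 0.58 at the transition state and C9-N1 with a bond order of 0.14. The two ring bonds that remain show N5-C9 with a bond order of 1.55 and N1-C3 with a bond order of 1.54.

B: Where does the charge go?

A: On N1 the calculation has a charge of -0.26 e on N1 at the reactant end of the path and a charge of -0.47 e on N1 at the transition state. C9 carries a charge of 0.51 e on C9 at the reactant end of the path and a charge of 0.59 e on C9 at the transition state.

B: Which bond carries the motion over the saddle?

A: Of the stretching of the two breaking bonds in the imaginary mode, C9-N1 makes up 56%. Along the path N5-C3 lags behind C9-N1.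

B: How far has each bond come, then?

A: N5-C3 has covered 42% of the way to its product bond order at the transition state, and C9-N1 has covered 86% of the way to its product bond order. On average the two breaking bonds stand at 64% of their change in bond order. The blind forecast that the transition state would be late holds: the transition state is late.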